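Two bonds break in `COC(=O)O[C:1]1=[C:3](OC)[CH2:2][S:9](=O)(=O)[CH2:6]1>>COC(=O)O[C:1]([C:3](OC)=[CH2:2])=[CH2:6].O=[S:9]=O`: C2-S9 and C6-S9. Nothing is joined between atoms that were apart on the left of the arrow, and the remaining changes lie among the carbons. C2-C3 rises to a double bond. C1-C6 rises to a double bond. C3-C1 drops to a single bond.

As drawn, from left to right, this step is a cheletropic loss of sulfur dioxide from a 3-sulfolene to a diene.

Let us read the left-hand structure slowly, because everything we ask comes from it. The reactant has a five-membered ring. Going round it we pass C1, C3, C2, S9 and C6, and C6 is joined back to C1. C1 and C3 share the double bond of the ring. C1 carries an oxygen that leads out to the carbonate group, which ends in a methyl group, and C3 carries a methoxy group. C2 and C6 are methylene carbons, one on each side of S9, and S9 carries two oxygens.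

Now the right-hand side, where we find two molecules. One is sulfur dioxide: S9 with its two oxygens and nothing else. The other is an open chain of four carbons, running C2, C3, C1, C6, with a methylene end at C2 and another at C6. The methoxy group is still on C3, and the carbonate oxygen is still on C1.

The drawing gives us the two ends of the path and nothing in between, so we have some questions to put to the calculation. Where along the path does the transition state lie? How high is it? In how many stages do the bonds change? And where does each bond to S9 reach half of its change?

We need two conventions on the board. What follows is electronic energy at B3LYP-D3(BJ)/def2-SVP in the gas phase wherever nothing else is named, with each barrier counted from the minimum at the reactant end of the path. Likewise, by bond order is meant the Wiberg bond order in the IAO basis, by charge the IAO charge.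

Now we walk along the path from the reactant end. Our eyes go to S9 and its two carbon neighbours, C2 and C6. 2% into the stretch of the path in which the bonds change, the electronic energy at B3LYP-D3(BJ)/def2-SVP in the gas phase stands at 3.9 kcal/mol above the minimum at the reactant end of the path; C2-S9 is 1.86 Å long (bond order 0.71), C6-S9 is 1.89 Å long (0.70).

Next we look for the top of the profile. Where is it? The transition state lies at 46% of the stretch of the path in which the bonds change, and judged by how far the bond changes have come, the transition state is central.

How high is that saddle point? The climb comes out as a barrier of 13.9 kcal/mol in electronic energy above the minimum at the reactant end of the path at B3LYP-D3(BJ)/def2-SVP in the gas phase. Beside it stands a barrier of 28.9 kcal/mol in electronic energy above the minimum at the reactant end of the path at ωB97M-V/def2-TZVP//B3LYP-D3(BJ)/def2-SVP in the gas phase.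

Let us turn from the energy to the way the bonds change. How many stages do we count? Along the path the bonds change in one stage.

We take the two bonds to S9 one at a time, and we ask the same thing of each. Where does each of them reach half of its change? C2-S9 reaches half of its change at 57% of the stretch of the path in which the bonds change. Likewise, C6-S9 reaches half of its change at 43% of that stretch.

Next on the path we look again at S9 and at its neighbours C2 and C6. 75% into the stretch of the path in which the bonds change, the electronic energy at B3LYP-D3(BJ)/def2-SVP in the gas phase stands at 7.0 kcal/mol above the minimum at the reactant end of the path; C2-S9 is 2.35 Å long (bond order 0.25), C6-S9 is 2.66 Å long (0.11). The point at 75% of that stretch is not the path's end: its energy stands 16.9 kcal/mol above the minimum at the product end of the path. The calculation gives a -9.9 kcal/mol reaction energy in electronic energy between the minima at the two ends of the path at B3LYP-D3(BJ)/def2-SVP in the gas phase. The def2-SVP basis is too small for the bonds of oxidised sulfur. This step's reaction energy is better taken from ωB97M-V/def2-TZVP, which on the same geometries gives +5.9 kcal/mol. In electronic energy the step is therefore uphill, not downhill.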